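`C[C:3](CCS(=O)(=O)CCO)=[O:5].[IrH+:7]<-1<-2<-3<-4<-5([N:2](S(=O)(=O)c6ccc(cc6)C)CC[NH2:1]1)<-[c-]1(C)[c]2([c]5([c]4([c]13C)C)C)C`

The methyl-bearing ring on Ir7, the sulfonyl group on N2 and the sulfone chain with its terminal hydroxyl group stay the same on both sides of the step. The partners at the start are a ketone and an iridium hydride complex, and those at the end are an alcohol and an iridium amido complex: `C[C:3](CCS(=O)(=O)CCO)=[O:5].[IrH+:7]<-1<-2<-3<-4<-5([N:2](S(=O)(=O)c6ccc(cc6)C)CC[NH2:1]1)<-[c-]1(C)[c]2([c]5([c]4([c]13C)C)C)C>>C[C@H:3](CCS(=O)(=O)CCO)[OH:5].[Ir+:7]1<-2<-3<-4<-5(<-[c]6([c-]5([c]4(C)[c]3(C)[c]26C)C)C)[NH:1]CC[N:2]1S(=O)(c1ccc(cc1)C)=O`. What happens here is the reduction of a carbonyl group by an iridium hydride and the amine bound beside it. In the starting complex Ir7 holds pentamethylcyclopentadienyl and a tosylated ethylenediamine, and H7 sits on the metal. Behind both geometries and energies stands OrbMol v2, a neural network potential. Arrows mark atoms through which ligands lend electrons to the metal, and arrows from neighbouring carbons stand for one side-on hold. The whole is neutral, as the charges drawn on the metal and on its ring cancel. At the start and at the end the two molecules lie together as one complex. By the drawing, C3-H7 and O5-H1 form, and Ir7-H7 and N1-H1 break.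

The forecaster had the drawing, the kind of step, the method and a note on the starting form, and no number. The forecaster took the metal for a saturated hydride whose electron-rich ring pushed density into Ir7-H7, while the sulfonyl group on N2 drew density away yet helped the amido product. It reasoned that N1-H1, acidified by coordination, would hydrogen-bond to O5 and organise a ring of Ir7, H7, C3, O5, H1 and N1 around a simple dialkyl ketone with a reasonably electrophilic carbon. It pictured a concerted, asynchronous path with the hydride leading and the proton following. It placed H7 at the saddle well on its way yet still nearer iridium, judging the bond from a heavy metal to hydrogen strong. Taking the start for a hydrogen-bonded complex, it excluded any association gain from the barrier and judged the barrier modest. It weighed the favourable change from carbonyl to alcohol against the lost hydride and the unsaturated amido centre, and settled on a step near thermoneutral and slightly uphill.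

The geometry of the path comes first, followed by its energies. The hydride still bridges metal and carbon at the transition state, nearer to carbon, while the proton is on the move. In the first minimum Ir7-H7 is 1.58 Å, at the transition state 1.84 Å, and at the transition state C3-H7 is 1.26 Å, in the second minimum 1.10 Å. The angle Ir7-H7-C3 is 146° in the transition state. The two bonds of the proton read as follows. In the first minimum N1-H1 is 1.02 Å, at the saddle point 1.21 Å, and O5-H1 is 0.97 Å in the second minimum. No length is given for O5-H1 in the transition state, where the method is less sure. The carbonyl group keeps its bond between C3 and O5 throughout. O5-C3 passes from 1.22 Å in the first minimum to 1.32 Å at the transition state and to 1.42 Å in the second minimum. The bonds from the metal to both nitrogens are followed as well. In the first minimum Ir7-N1 is 2.15 Å, at the saddle point 2.09 Å, in the second minimum 1.96 Å, and Ir7-N2 runs from 2.12 Å in the first minimum to 2.09 Å at the transition state and to 2.03 Å in the second minimum.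

OrbMol v2 was fitted to ωB97M-V/def2-TZVPD, and a small network taught at that level on like steps corrected its electronic energies. The electronic energies hold no zero-point energy, while a hydrogen moves in this step. Values are gas-phase electronic energy, counted from the first minimum. The path crosses a saddle point 22.9 kcal/mol above the start. Just one starting arrangement and conformer of the partners was followed. The second minimum sits 5.0 kcal/mol above the first, which leaves a return barrier of 17.9 kcal/mol.

The forecast can now be set beside these results. The guess for the barrier, 11.0 kcal/mol, lay 11.9 kcal/mol too low. On the end minus the start the forecaster offered 3.0 kcal/mol, which is 2.0 kcal/mol too low. The guess for C3-H7 in the transition structure, 1.52 Å, lay 0.26 Å too long, and for Ir7-H7 in the transition state the guess stood at 1.75 Å, 0.09 Å too short.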